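`c1ccc([C:5]#[N+:8][CH2-:4])cc1.Fc1cccc([C:1]#[CH:3])c1>>Fc1cccc([C:1]2=[CH:3][CH2:4][N:8]=[C:5]2c2ccccc2)c1`

`[CH:5]#[N+:8][CH2-:4].Fc1cccc([C:1]#[CH:3])c1>>Fc1cccc([C:1]2=[CH:3][CH2:4][N:8]=[CH:5]2)c1`

As drawn, from left to right, either reaction is a 1,3-dipolar cycloaddition of a nitrile ylide to an alkyne.

The phenyl member and the hydrogen member start from the same alkyne: a benzene ring that carries a fluorine and, meta to it, an ethynyl group. In this alkyne, C1 is the carbon attached to the ring, and C3 is the terminal carbon, which carries one hydrogen. The partner in both has the same three-atom core. The methylene carbon C4, drawn with a formal negative charge, is bonded to N8, drawn with a formal positive charge, and N8 is triply bonded to C5. Two bonds form in both reactions, C5-C1 and C4-C3, and no bond breaks outright. C1-C3 drops from a triple to a double bond. The one group that is changed sits on C5: the phenyl member has a phenyl ring there, and the hydrogen member has a plain hydrogen. C5 gains a bond, so the changed group stands directly on a reacting atom. The fluorine is the same in both and lies further off, on the benzene ring attached to C1. Each product is a five-membered ring of four carbons and one nitrogen, holding a carbon-carbon double bond, a carbon-nitrogen double bond and a methylene group. The fluorinated ring stays on C1 in both products, and C5 keeps its phenyl ring or its hydrogen.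

Each structure is optimised at B3LYP-D3(BJ)/def2-SVP, and the harmonic frequencies are computed on it at the same level; either member's barrier starts from the separated molecules; no lower barrier is named where the two lie within 1.0 kcal/mol; every barrier below is computed at B3LYP-D3(BJ)/def2-SVP in the gas phase; the free energies are for 298.15 K, each molecule taken as an ideal gas at 1 atm; two freely moving molecules have become one body at the saddle point, which trades translation and rotation for vibration, and the free energy counts this trade where the electronic energy does not.

The phenyl member's barrier stands at 2.6 kcal/mol and the hydrogen member's at 6.6 kcal/mol in electronic energy; the phenyl member's is the lower by 4.0 kcal/mol.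

The phenyl member comes to a barrier of 15.9 kcal/mol in free energy, the hydrogen member to one of 18.2 kcal/mol; the gap is 2.3 kcal/mol, and the lower barrier is the phenyl member's.

The change from electronic energy to free energy moves the phenyl member's barrier by +13.3 kcal/mol and the hydrogen member's by +11.6 kcal/mol; taken as the hydrogen member's barrier less the phenyl member's, the gap is +4.0 kcal/mol in electronic energy and +2.3 kcal/mol in free energy, a move of 1.7 kcal/mol.

Over 164 counted pairs, made of 191 reactions of this class, a gap moves by 0.5 kcal/mol in the median where a barrier moves by 12.4 kcal/mol (sizes alone), and by 1.1 kcal/mol or less in eight pairs of ten; the order that is called in electronic energy, in 113 pairs, stands in free energy in 100, is turned round in 1 and is too close to call in 12; this pair is one of those counted.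

Where a further pair of the class comes in, the gap in electronic energy stands for the gap in free energy, give or take 1.1 kcal/mol in eight cases of ten; a barrier by itself moves by 12.4 kcal/mol in the median, at least twice as far as a gap (0.5 kcal/mol); none of these numbers says how accurate the harmonic treatment is.

Here the gap moves by 1.7 kcal/mol, which is beyond the allowance of 1.1 kcal/mol; the pair's order holds: the phenyl member has the lower barrier in electronic energy and in free energy.

How often such an estimate holds was counted on some computed cases of the class; for further cases it may hold less often.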